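In `C/C=N\C[C:4]1(C)[NH:7][CH:9]1C>>C/C=N\C[C-:4](C)/[NH+:7]=[CH:9]/C`, how does the three-membered ring come apart, and what does it cost?

Let us begin with the bonds; that part can be read straight from the drawing. One bond breaks: C4-C9, the carbon-carbon bond of the ring made up of C4, N7 and C9. No new bond forms. C9-N7 rises to a double bond: it is single in the ring on the left and double on the right. C4-N7 is drawn single on both sides.

Now take the groups and the charges, one at a time. C4 keeps its methyl group and the methylene group that leads along the chain. C9 keeps its methyl group and its hydrogen, and N7 keeps its hydrogen. The carbon-nitrogen double bond at the far end of the chain is drawn the same on both sides, and we can leave it aside. The left-hand side carries no formal charges. On the right, C4 carries a formal negative charge and N7 a formal positive charge, so both charges are drawn in one molecule.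

That is as much as the drawing tells you. It leaves three things open: where the transition state lies, how high it stands, and what becomes of C4-C9 on the way. We will take them in turn, walking from the reactant end to the product end. A word on conventions comes before any numbers. The level is B3LYP-D3(BJ)/def2-SVP in the gas phase and the energies are given in electronic energy, unless something else is named; a barrier is counted from the minimum at the reactant end of the path. By bond order is meant the Wiberg bond order in the IAO basis, by charge the IAO charge. The path has a single stage.

Start with C4-C9. 1% into the stretch of the path in which the bonds change, the electronic energy at B3LYP-D3(BJ)/def2-SVP in the gas phase stands at 17.0 kcal/mol above the minimum at the reactant end of the path; C4-C9 is 1.61 Å long (bond order 0.92).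

At what point of the stretch does C4-C9 reach the midpoint of its change? C4-C9 reaches half of its change at 39% of the stretch of the path in which the bonds change.

Where does the transition state lie? The transition state comes at 50% of that stretch.

How high does it stand? The climb comes out as a 45.0 kcal/mol barrier in electronic energy above the minimum at the reactant end of the path at B3LYP-D3(BJ)/def2-SVP in the gas phase. Beside it, the calculation has a 52.6 kcal/mol barrier in electronic energy above the minimum at the reactant end of the path at ωB97M-V/def2-TZVP//B3LYP-D3(BJ)/def2-SVP in the gas phase.

And how far has the bond change come at that saddle point? Judged by how far the bond change has come at the transition state, 68% (under 40% early, over 60% late), the transition state is late; the per cent of the stretch says where it lies on the way, which is another measure.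

Now go beyond the transition state. The bond to watch is again C4-C9. 74% into the stretch of the path in which the bonds change, the electronic energy at B3LYP-D3(BJ)/def2-SVP in the gas phase stands at 41.5 kcal/mol above the minimum at the reactant end of the path; C4-C9 is 2.26 Å long (bond order 0.44). The point at 74% of that stretch is not the path's end: its energy stands 20.2 kcal/mol above the minimum at the product end of the path. The calculation gives a reaction energy of 21.3 kcal/mol in electronic energy between the minima at the two ends of the path at B3LYP-D3(BJ)/def2-SVP in the gas phase. B3LYP-D3(BJ)/def2-SVP puts this step's reaction energy too low: on the same geometries ωB97M-V/def2-TZVP gives +31.1 kcal/mol.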